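`C[CH2:2][C:3][N:6](C)C`

H2-C3 has to be made and H2-C2 has to be broken in `C[CH2:2][C:3][N:6](C)C>>C/[CH:2]=[CH:3]\[N:6](C)C`. The step drawn here, read from left to right, is a 1,2-shift of hydrogen in a singlet carbene. I read the drawing the way I read any proposed route: what gets made, what gets broken, what stays put. On the left, C3 has only two bonds to other atoms, one to C2 and one to the nitrogen N6, and it carries no hydrogen. C2 carries a methyl group, a second hydrogen and H2, and it is joined to C3 by a single bond. On the right, the former H2 stands on C3, C2 has kept its methyl group and its other hydrogen, and C2 and C3 are drawn with a double bond between them, so C2-C3 gains double-bond character in the same step. N6 stays on C3 and keeps its two methyl groups, and the skeleton of heavy atoms is the same on both sides. Only one atom changes its partner, and that atom is H2, which moves from one carbon to the next. Three things are open for anyone who wants to plan around this species: where the transition state lies on the path, how high the climb is, and how the two ends of the path compare in energy.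

Two conventions apply to everything that comes. For the energies, unless something else is named, an energy here is an electronic energy at B3LYP-D3(BJ)/def2-SVP in the gas phase, and a barrier is counted from the minimum at the reactant end of the path. Bond orders are Wiberg bond orders in the IAO basis.

The place to look is the pair of bonds around H2, namely H2-C2 and H2-C3. 49% into the stretch of the path in which the bonds change, the electronic energy at B3LYP-D3(BJ)/def2-SVP in the gas phase stands at 24.5 kcal/mol above the minimum at the reactant end of the path; H2-C3 is 1.33 Å long (bond order 0.41), H2-C2 is 1.32 Å long (0.49). Where does the transition state lie? The transition state lies at 53% of the stretch of the path in which the bonds change. In the calculation, judged by how far the bond changes have come, the transition state is central. Along the path the bonds change in one stage.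

How high is the climb that H2 has to make from C2 to C3? In the calculation the path has a barrier in electronic energy above the minimum at the reactant end of the path at B3LYP-D3(BJ)/def2-SVP in the gas phase that comes to 24.8 kcal/mol. Beside that comes a barrier in electronic energy above the minimum at the reactant end of the path at ωB97M-V/def2-TZVP//B3LYP-D3(BJ)/def2-SVP in the gas phase that comes to 26.6 kcal/mol.

What do H2-C3 and H2-C2 look like at a point beyond the transition state? 73% into the stretch of the path in which the bonds change, the electronic energy at B3LYP-D3(BJ)/def2-SVP in the gas phase stands at 17.4 kcal/mol above the minimum at the reactant end of the path; H2-C3 is 1.20 Å long (bond order 0.72), H2-C2 is 1.53 Å long (0.20). At 73% of that stretch the path is not yet at its end: the energy there lies 54.5 kcal/mol above the minimum at the product end of the path. The step as drawn carries a -37.1 kcal/mol reaction energy in electronic energy between the minima at the two ends of the path at B3LYP-D3(BJ)/def2-SVP in the gas phase.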